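Which bonds have to be made and broken here, and between which atoms? Read them off the reaction as drawn: `Cl[C:7]#[N+:8][O-:2].CC(=O)C1=CC(=O)[CH:3]=[CH:4]C1=O>>CC(=O)C1=CC(=O)[C@H:3]2[C:7](Cl)=[N:8][O:2][C@H:4]2C1=O`.

As drawn, from left to right, this step is a 1,3-dipolar cycloaddition of a nitrile oxide to an alkene.

Two bonds form, C7-C3 and O2-C4, and nothing breaks outright as drawn. C7-N8 drops to a double bond, and C3-C4 drops to a single bond.

What are the two molecules? On the left stands the nitrile oxide, a chain of chlorine, C7, N8 and O2. You see a triple bond C7-N8, a positive formal charge on N8 and a negative formal charge on O2. The chlorine is the one substituent on C7.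

Its partner is a quinone: a six-membered carbon ring with two ring carbonyl groups, two ring carbon-carbon double bonds and an acetyl group on one ring carbon. What sits at the reacting atoms? C3 and C4 are the two ends of the ring double bond that carries no acetyl group. Each bears one hydrogen, and each is bonded to a ring carbonyl carbon. The carbonyl carbon beside C4 is bonded to the ring carbon with the acetyl group. The carbonyl carbon beside C3 is bonded to the hydrogen-bearing end of the second ring double bond. You can therefore tell the two ends apart as drawn.

What is new in the product? A five-membered ring of C3, C7, N8, O2 and C4 now shares C3-C4 with the six-membered ring. C7 bears the chlorine and a double bond to N8, the two formal charges are gone, and C3 and C4 are drawn as stereocentres, each with its hydrogen.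

Counted from the complex of the two partners: electronic energies, gas phase, geometries from B3LYP-D3(BJ)/def2-SVP throughout. The two molecules first bind to a complex that lies 9.4 kcal/mol below them at B3LYP-D3(BJ)/def2-SVP; from the separated molecules the saddle point stands at 0.4 kcal/mol: the barriers here count from the complex, where the climb starts. Keep basis-set superposition in mind: with a double-zeta basis, partners that sit close use each other's basis functions, so the complex and the saddle point both come out a few kcal/mol too low relative to the separated molecules.

+0.5 kcal/mol: by so much this step's barrier moves from B3LYP-D3(BJ)/def2-SVP, 9.8 kcal/mol, to B3LYP-D3(BJ)/def2-TZVP, 10.3 kcal/mol. That move has a median of +0.7 kcal/mol in its class (1,474 steps computed alike) and runs from +0.1 kcal/mol to +1.2 kcal/mol in eight of ten: this step lies inside that span. For a next step of this class computed alike: add the class's median to the barrier at B3LYP-D3(BJ)/def2-SVP and allow for 0.6 kcal/mol: in eight of ten or more of these steps the sum lay that near the barrier at B3LYP-D3(BJ)/def2-TZVP. For this step the sum is 10.5 kcal/mol and the barrier at B3LYP-D3(BJ)/def2-TZVP 10.3 kcal/mol: 0.2 kcal/mol apart, within the allowance; taken as it is, the barrier at B3LYP-D3(BJ)/def2-SVP misses that at B3LYP-D3(BJ)/def2-TZVP by 0.5 kcal/mol; this step is one of the 1,474 steps counted.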